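Start with what the forecaster could see: the structures, the bonds that change, the level, the medium and what was asked. What it could not see was any number of the calculation. You have the same view now, so here is the reaction as drawn: `Fc1cc(F)cc([N+:1]#[C-:8])c1.Cl[c:10]1[n:3][n:9][c:7](Cl)[n:4][n:5]1>>Fc1cc(F)cc([N:1]=[C:8]2[C@@:10]3(Cl)[N:3]=[N:9][C@:7]2(Cl)[N:4]=[N:5]3)c1`

As drawn, from left to right, this step is a [4+1] cycloaddition of an isocyanide to a 1,2,4,5-tetrazine.

Partner A is `[C-:8]#[N+:1]c1cc(F)cc(F)c1`, which bears N1 and C8, and partner B is `Cl[c:10]1[n:3][n:9][c:7](Cl)[n:4][n:5]1`, which bears N3, N4, N5, C7, N9 and C10.

Read the drawing with me. The ring of partner B has six atoms, in the order C10, N3, N9, C7, N4 and N5, and C10 and C7 each bear a chlorine. Partner A ends in C8, which is bonded to N1, and N1 stands on a difluorophenyl ring. What must happen? Two bonds form, C8-C10 and C8-C7. In the product, C8 is bonded to C10 and C7 and has a double bond to N1, while N9-N3 and N5-N4 are drawn as double bonds.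

What would you guess from that alone? The forecaster reasoned that four ring nitrogens and two chlorines should make C10 and C7 strongly electrophilic, and it expected the empty ring orbital to have large coefficients at those carbons. It thought the isocyanide carbon would be nucleophilic. The forecaster judged that this match should favour the step, and it expected the deformation of the ring to offset it. It reasoned that the barrier should reflect both. The forecaster reasoned that the two ring carbons would be equivalent by symmetry, so it expected equal lengths for the two forming bonds. It expected them to be somewhat long, and it assumed that the partners would meet before much charge transfer was complete. The forecaster expected the transition state to stand at the middle of the path.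

Now to the calculation. In it, the path has a single stage, and the transition state carries a single imaginary frequency of 310i cm-1.

How long are the new bonds at that point? The optimised structure has a C8-C10 distance of 1.98 Å at the transition state. The forecast of 2.20 Å for C8-C10 turned out 0.22 Å too long. And the other one? The same structure has a C8-C7 distance of 2.11 Å. The forecast of 2.20 Å for C8-C7 turned out 0.09 Å too long, which counts as a hit. Set side by side, C8-C10 at the transition state, 1.98 Å, is shorter than C8-C7, 2.11 Å. The motion across the saddle divides as well: C8-C10 makes up 70% of the stretching of the two forming bonds in the imaginary mode, and C8-C7 makes up 30% of the stretching of the two forming bonds in the imaginary mode. Where do these bonds end up? The path closes with a C8-C10 distance of 1.57 Å at the product end of the path and a C8-C7 distance of 1.56 Å.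

How far have the bonds come at the saddle? Charges are IAO charges and bond orders are Wiberg bond orders in the IAO basis, at B3LYP-D3(BJ)/def2-SVP. The new bonds stand at a bond order of 0.40 for C8-C10 at the transition state and a bond order of 0.33 for C8-C7. The nitrogen pairs of the ring stand at a bond order of 1.59 for N5-N4 and a bond order of 1.59 for N9-N3. Around C10 you find a bond order of 1.18 for C10-N5 and a bond order of 1.18 for C10-N3. Around C7 you find a bond order of 1.21 for N4-C7 and a bond order of 1.21 for C7-N9. Partner A keeps a bond order of 2.44 for C8-N1. Counted as progress, C8-C10 has made 48% of its change in bond order, and C8-C7 has made 38% of its change in bond order. The two forming bonds have made 43% of their change in bond order on average. The blind forecast that the transition state would be central holds: this is a central transition state.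

That leaves the energies. Unless something else is named, an energy here is an enthalpy at ωB97M-V/def2-TZVP on geometries from B3LYP-D3(BJ)/def2-SVP in the gas phase and a barrier is counted from the separated molecules. Which pair of frontier orbitals stands closer? The gap from the HOMO of partner B to the LUMO of partner A at B3LYP-D3(BJ)/def2-SVP, 5.4 eV, is larger than the gap from the HOMO of partner A to the LUMO of partner B at B3LYP-D3(BJ)/def2-SVP, 3.9 eV. What does it cost to bring each partner into shape? The electronic distortion energy of partner B at B3LYP-D3(BJ)/def2-SVP in the gas phase, 30.3 kcal/mol, is larger than that of partner A, 0.5 kcal/mol. How does the account close? The 0.5 kcal/mol of electronic energy to distort partner A, the 30.3 kcal/mol of electronic energy to distort partner B and the electronic interaction energy of -20.0 kcal/mol between them add up to the barrier of 10.8 kcal/mol in electronic energy above the separated molecules at B3LYP-D3(BJ)/def2-SVP in the gas phase. For the step as a whole, the calculation gives a reaction energy that comes to -5.2 kcal/mol between the separate, relaxed molecules of the two sides, in enthalpy at ωB97M-V/def2-TZVP//B3LYP-D3(BJ)/def2-SVP in the gas phase. And how high is the climb, in the terms the forecaster used? The calculation gives a barrier of 16.0 kcal/mol above the separated molecules, in enthalpy at ωB97M-V/def2-TZVP//B3LYP-D3(BJ)/def2-SVP in the gas phase. The blind forecast of 22.0 kcal/mol for the barrier in enthalpy above the separated molecules at ωB97M-V/def2-TZVP//B3LYP-D3(BJ)/def2-SVP in the gas phase turned out 6.0 kcal/mol too high.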